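In `CC(=O)c1cccc([C:4]#[N+:5][S-:6])c1` the reacting atoms form a chain: C4 is triply bonded to N5, N5 is bonded to S6, and the formal charges as drawn are plus on N5 and minus on S6. C4 carries a benzene ring, and an acetyl group stands on that ring meta to C4. N5 and S6 carry no further substituent. The partner `[CH2:3]=[CH2:1]` has two methylene ends, C1 and C3, joined by a double bond, with no substituent on either. The step as drawn is `CC(=O)c1cccc([C:4]#[N+:5][S-:6])c1.[CH2:3]=[CH2:1]>>CC(=O)c1cccc([C:4]2=[N:5][S:6][CH2:1][CH2:3]2)c1`. As drawn, from left to right, this step is a 1,3-dipolar cycloaddition of a nitrile sulfide to an alkene. Two bonds form, C4-C3 and S6-C1. C3-C1 drops to a single bond, and C4-N5 is drawn as a double bond in the product `CC(=O)c1cccc(C2=NSCC2)c1`, which holds a five-membered ring.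

The saddle point of this step and the minima on both sides were optimised at B3LYP-D3(BJ)/def2-SVP, and every other level named below is a single point on those geometries. How high is the barrier, what is the reaction energy, and how far do these two numbers differ from level to level? The level is B3LYP-D3(BJ)/def2-SVP in the gas phase and the energies are given in electronic energy, unless something else is named; a barrier is counted from the separated molecules. For the optimised structures the calculation gives a barrier of 3.5 kcal/mol in electronic energy above the separated molecules at B3LYP-D3(BJ)/def2-SVP in the gas phase. The whole step comes to a reaction energy of -46.8 kcal/mol in electronic energy between the separate, relaxed molecules of the two sides at B3LYP-D3(BJ)/def2-SVP in the gas phase.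

What happens when only the basis set changes? One single point yields a barrier of 3.4 kcal/mol in electronic energy above the separated molecules at B3LYP-D3(BJ)/6-31G(d)//B3LYP-D3(BJ)/def2-SVP in the gas phase. Beside it stands a reaction energy of -48.2 kcal/mol in electronic energy between the separate, relaxed molecules of the two sides at B3LYP-D3(BJ)/6-31G(d)//B3LYP-D3(BJ)/def2-SVP in the gas phase. Going from B3LYP-D3(BJ)/def2-SVP to B3LYP-D3(BJ)/6-31G(d)//B3LYP-D3(BJ)/def2-SVP, in electronic energy in the gas phase, moves the barrier, counted from the separated molecules, by 0.1 kcal/mol, which counts as about the same. A second basis set brings a barrier of 5.5 kcal/mol in electronic energy above the separated molecules at B3LYP-D3(BJ)/def2-TZVP//B3LYP-D3(BJ)/def2-SVP in the gas phase. For the whole step it brings a reaction energy of -43.7 kcal/mol in electronic energy between the separate, relaxed molecules of the two sides at B3LYP-D3(BJ)/def2-TZVP//B3LYP-D3(BJ)/def2-SVP in the gas phase. Going from B3LYP-D3(BJ)/def2-SVP to B3LYP-D3(BJ)/def2-TZVP//B3LYP-D3(BJ)/def2-SVP, in electronic energy in the gas phase, raises the barrier, counted from the separated molecules, by 2.1 kcal/mol.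

Two single points remain, each with a different functional from the levels so far. What do they give for this saddle point? The next one yields a barrier of 7.7 kcal/mol in electronic energy above the separated molecules at ωB97M-V/def2-TZVP//B3LYP-D3(BJ)/def2-SVP in the gas phase. The two sides of the step are then separated by a reaction energy of -54.3 kcal/mol in electronic energy between the separate, relaxed molecules of the two sides at ωB97M-V/def2-TZVP//B3LYP-D3(BJ)/def2-SVP in the gas phase. Going from B3LYP-D3(BJ)/def2-SVP to ωB97M-V/def2-TZVP//B3LYP-D3(BJ)/def2-SVP, in electronic energy in the gas phase, raises the barrier, counted from the separated molecules, by 4.2 kcal/mol. The remaining single point has a barrier of 8.5 kcal/mol in electronic energy above the separated molecules at ωB97X-D/6-311+G(d,p)//B3LYP-D3(BJ)/def2-SVP in the gas phase. With it comes a reaction energy of -51.7 kcal/mol in electronic energy between the separate, relaxed molecules of the two sides at ωB97X-D/6-311+G(d,p)//B3LYP-D3(BJ)/def2-SVP in the gas phase. Going from B3LYP-D3(BJ)/def2-SVP to ωB97X-D/6-311+G(d,p)//B3LYP-D3(BJ)/def2-SVP, in electronic energy in the gas phase, raises the barrier, counted from the separated molecules, by 5.0 kcal/mol.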